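When one molecule becomes two, what can I read off the drawing, and what margin do I keep for a further step?

Begin with the drawing itself: `CCc1ccccc1-[c:7]1[n:1][n:3][n:9](C)[n:6]1>>CCc1ccccc1[C:7]#[N+:6][N-:9]C.[N:1]#[N:3]`.

As drawn, from left to right, this step is a loss of dinitrogen from a 2-substituted tetrazole to a nitrile imine.

On the left stands a single molecule, `CCc1ccccc1-[c:7]1[n:1][n:3][n:9](C)[n:6]1`. C7 carries a phenyl ring, and the carbon of that ring next to the point of attachment bears an ethyl group. N9 carries a methyl group. The five-membered ring holds one carbon, C7, and four nitrogens, N1, N3, N9 and N6.

Two ring bonds are lost: C7-N1 breaks and N9-N3 breaks. The ring opens at these two places, leaving N1 and N3 bonded to each other alone. Between atoms that are unbonded on the left, the right side has no bond.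

On the right stand two molecules. One is dinitrogen, `[N:1]#[N:3]`, made of N1 and N3, with N1-N3 drawn as a triple bond. The other is `CCc1ccccc1[C:7]#[N+:6][N-:9]C`, an open chain running from C7 through N6 to N9. In it C7-N6 is drawn as a triple bond, N6 has a formal plus charge, and N9 has a formal minus charge.

In this class one molecule becomes two; both reaction energies are differences between the separate, relaxed molecules of the two sides, product side less reactant side; a single level serves throughout, B3LYP-D3(BJ)/def2-SVP in the gas phase, for geometries and harmonic frequencies too. For this step the calculation gives a reaction energy of 25.4 kcal/mol in electronic energy and of 20.0 kcal/mol with zero-point energy: its correction is -5.4 kcal/mol. Zero-point energy is what vibrations hold even at absolute zero; one molecule ends as two, so some vibrations have turned into free motion, and the product side holds less zero-point energy. Across all classes, over 8,144 computed steps in which one molecule becomes two (none larger than 24 non-hydrogen atoms), -3.8 kcal/mol is the median correction, and from -5.0 kcal/mol to -2.4 kcal/mol lie four in five; for any such step of a class not counted here: take 3.8 kcal/mol off its electronic reaction energy; margin 1.4 kcal/mol. For the 274 steps counted in this class alone the correction has a median of -5.2 kcal/mol and spans -5.4 kcal/mol to -4.8 kcal/mol in four cases of five; this step's own correction lies at the lower end of that range. With the class known, take 5.2 kcal/mol off a further step's electronic reaction energy to get the one with zero-point energy, with a margin of 0.4 kcal/mol (how far that range reaches from its median); it is the correction's spread that the margin measures: how accurate the reaction energy is at this level is another matter. On this step, by the count of molecules alone, 25.4 kcal/mol less 3.8 kcal/mol gives 21.6 kcal/mol, 1.6 kcal/mol from the computed 20.0 kcal/mol: outside the count's margin of 1.4 kcal/mol. With the class's median instead, 25.4 kcal/mol less 5.2 kcal/mol makes 20.2 kcal/mol, 0.2 kcal/mol away from the computed 20.0 kcal/mol, inside the class's margin of 0.4 kcal/mol; on this step the class's rule is the closer of the two.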